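`O=c1o[cH:4][cH:5][cH:1][cH:2]1.C1CC1[CH:9]=[CH2:3]`

Both reactions start from the same six-membered ring, `O=c1o[cH:4][cH:5][cH:1][cH:2]1`, a lactone. Both bring an alkene to it, and in both the same two bonds form: the methylene carbon of the alkene, C3, joins ring carbon C4, and the other alkene carbon, C9, joins ring carbon C2, as drawn in `O=c1o[cH:4][cH:5][cH:1][cH:2]1.C1CC1[CH:9]=[CH2:3]>>O=C1O[C@@H:4]2[CH:5]=[CH:1][C@H:2]1[C@@H:9](C1CC1)[CH2:3]2`. In the ring, C1-C5 rises to a double bond while C1-C2 and C4-C5 drop to single bonds; in the alkene, C3-C9 drops to a single bond.

The one thing that differs is the group on C9. One member carries a cyclopropyl group there, `[CH2:3]=[CH:9]C1CC1`; the other carries a 4-pyridyl group, `[CH2:3]=[CH:9]c1ccncc1`. C9 gains a bond in this reaction: the change sits right on a reacting atom, next to C3.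

What does the swap do to the barrier? Does it show up in the new bond at C9 alone, or also in the new bond at C3? What charge sits on C9, and where does each reaction end?

The setting, unless another is named: electronic energy, ωB97M-V/def2-TZVP//B3LYP-D3(BJ)/def2-SVP, the gas phase, with a barrier measured from the separated molecules. In the calculation, going from the cyclopropyl member to the 4-pyridyl member lowers the barrier in electronic energy above the separated molecules at ωB97M-V/def2-TZVP//B3LYP-D3(BJ)/def2-SVP in the gas phase by 2.4 kcal/mol, from 20.4 kcal/mol to 18.0 kcal/mol.

Now the two transition states. A note on terms comes first: the charges are IAO charges and the bond orders are of Wiberg's kind, in the IAO basis, at B3LYP-D3(BJ)/def2-SVP. Overall, the transition state is early in both members.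

Start with the bond at the changed carbon. How long is C2-C9 in each structure? C2-C9 at the transition state of the 4-pyridyl member, 2.43 Å, is longer than that bond at the transition state of the cyclopropyl member, 2.36 Å. Then comes the other new bond, at the methylene end of the alkene. C4-C3 at the transition state of the cyclopropyl member, 2.08 Å, is longer than that bond at the transition state of the 4-pyridyl member, 2.01 Å.

Each member can also be read on its own. C4-C3 at the transition state of the cyclopropyl member, 2.08 Å, is shorter than C2-C9, 2.36 Å. C4-C3 at the transition state of the 4-pyridyl member, 2.01 Å, is shorter than C2-C9, 2.43 Å, and at the transition state of the 4-pyridyl member, C4-C3 is further along than C2-C9.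

Next comes the carbon that holds the group. What charge does C9 carry? The calculation sets a charge of -0.10 e on C9 at the transition state of the cyclopropyl member beside a charge of -0.12 e on C9 at the transition state of the 4-pyridyl member. Turning to the other reacting carbons, the two members are about the same in the charge on C2, the charge on C4 and the charge on C3, all at the transition state.

Each step ends in a bridged lactone with the group still on C9: `O=C1O[C@@H]2C=C[C@H]1[C@@H](C1CC1)C2` and `O=C1O[C@H]2C=C[C@@H]1[C@H](c1ccncc1)C2`. Where do the two reactions end in energy? The reaction energy in electronic energy between the separate, relaxed molecules of the two sides at ωB97M-V/def2-TZVP//B3LYP-D3(BJ)/def2-SVP in the gas phase for the 4-pyridyl member, -29.0 kcal/mol, is higher than that for the cyclopropyl member, -30.7 kcal/mol.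

Does the barrier go along with a bond length at the transition state?

In this pair the lower barrier in electronic energy above the separated molecules at ωB97M-V/def2-TZVP//B3LYP-D3(BJ)/def2-SVP in the gas phase goes with the shorter C4-C3 distance at the transition state.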